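`C[N-:4][N+:3]#[C:9]C(F)(F)F.CCC/[CH:8]=[CH:1]\C`

Let us put both partners on the board and read them slowly. In the first, N4 carries a methyl group and the formal negative charge, and its neighbour N3 carries the formal positive charge. N3 is joined by a triple bond to C9, and C9 bears the trifluoromethyl group. In the second, C8 and C1 are joined by a double bond. C8 carries a propyl group, C1 carries a methyl group, and each of the two keeps one hydrogen.

Written out, the whole change is `C[N-:4][N+:3]#[C:9]C(F)(F)F.CCC/[CH:8]=[CH:1]\C>>CCC[C@@H:8]1[C:9](C(F)(F)F)=[N:3][N:4](C)[C@@H:1]1C`.

As drawn, from left to right, this step is a 1,3-dipolar cycloaddition of a nitrile imine to an alkene.

Now we read the right-hand side against the left. C9 gains a partner in C8, and N4 gains a partner in C1: C9-C8 forms and N4-C1 forms. The right-hand molecule holds a five-membered ring of two nitrogens and three carbons. C8-C1 drops to a single bond. C9-N3 is drawn triple on the left and double on the right. The formal charges of the left side are gone on the right. The trifluoromethyl group stays on C9, the propyl group stays on C8, and the methyl groups stay on C1 and N4.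

We have a path to walk, so we fix our terms at the board. For our energies, unless something else is named, barriers are counted from the complex of the two partners and given in electronic energy, in the gas phase, at B3LYP-D3(BJ)/def2-SVP. For the bonds, by bond order is meant the Wiberg bond order in the IAO basis.

We keep our eyes on two pairs of atoms, C9 with C8 and N4 with C1, and we walk from the reactant end of the path. Once 4% of the stretch of the path in which the bonds change lies behind, the electronic energy at B3LYP-D3(BJ)/def2-SVP in the gas phase has come to 5.9 kcal/mol above the complex of the two partners; C9-C8 measures 2.69 Å (bond order 0.06), N4-C1 measures 2.74 Å (0.05).

How high is the transition state on this path? The calculation finds a barrier of 8.6 kcal/mol at B3LYP-D3(BJ)/def2-SVP in the gas phase, in electronic energy, above the complex of the two partners. Beside it stands a barrier of 11.3 kcal/mol at ωB97M-V/def2-TZVP//B3LYP-D3(BJ)/def2-SVP in the gas phase, in electronic energy, above the complex of the two partners.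

Where on the stretch does this transition state stand? 33% of the stretch of the path in which the bonds change lies before the transition state.

Is that position early or late? Early or late is judged here by the bond orders: on average the two forming bonds have come 21% of their way at the transition state (early under 40%, late over 60%), which makes it early; the place on the way, in per cent of the stretch, is a second measure. The path runs in one stage.

Now we go past the transition state and read C9-C8 and N4-C1 once more. Once 49% of the stretch of the path in which the bonds change lies behind, the electronic energy at B3LYP-D3(BJ)/def2-SVP in the gas phase has come to 5.7 kcal/mol above the complex of the two partners; C9-C8 measures 2.15 Å (bond order 0.47), N4-C1 measures 2.29 Å (0.36).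

From the point at 49% of that stretch the energy has 68.8 kcal/mol yet to fall to the minimum at the product end of the path. The step as a whole comes with a reaction energy of -63.1 kcal/mol at B3LYP-D3(BJ)/def2-SVP in the gas phase, in electronic energy, between the minima at the two ends of the path.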